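B: At the top of the climb in this step, how much of the new bond is there?

A: Here is the step as drawn: `C[C:8](=[CH2:4])[N-:7][N+:1]#[C:2]C(F)(F)F>>C[C:8]1=[N:7][N:1]=[C:2](C(F)(F)F)[CH2:4]1`.

The step drawn here, read from left to right, is a 1,5-electrocyclisation of an N-vinyl nitrile imine.

B: Which bonds have to change, going by the drawing?

A: C2-C4 forms, between the carbon that carries the trifluoromethyl group and the methylene end. The methyl group sits on C8. N7-C8 rises to a double bond and C8-C4 drops to a single bond. C2-N1 is drawn triple on the left and double on the right. The product holds a five-membered ring, and the formal charges of the left side, minus on N7 and plus on N1, are gone from the right side.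

B: And N7-N1? It is drawn single on both sides.

A: Its bond order at the saddle point will speak for that.

B: Two questions stay open, then. Does C2 or C4 give up electrons as the two carbons approach each other, and how far does each old bond move?

A: A word on terms: the charges are IAO charges and the bond orders are of Wiberg's kind, in the IAO basis, at B3LYP-D3(BJ)/def2-SVP. For the carbon with the trifluoromethyl group, the calculation has -0.12 e on C2 at the reactant end of the path, then -0.04 e on C2 at the transition state. The methylene end carries -0.34 e on C4 at the reactant end of the path and -0.34 e on C4 at the transition state.

B: How long is the new bond at the saddle point, compared with its length in the ring?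

A: The optimised saddle point shows C2-C4 at 2.42 Å, against C2-C4 at 1.50 Å at the product end of the path.

B: Those are lengths. What about its bond order?

A: The saddle point has a C2-C4 bond order of 0.32 at the transition state. C2-C4 has made 25% of its change in bond order.

B: And the bonds of the old chain, N7-N1 included?

A: The same structure has an N7-C8 bond order of 1.28 and a C8-C4 bond order of 1.55. Alongside them stand a C2-N1 bond order of 1.99 and an N7-N1 bond order of 1.41.

B: Where does this point lie between the two ends, and does the path pause anywhere?

A: This is an early transition state. The path has a single stage.

B: Now the energy. How high is the top?

A: Unless something else is named, an energy here is an electronic energy at ωB97M-V/def2-TZVP on geometries from B3LYP-D3(BJ)/def2-SVP in the gas phase and a barrier is counted from the minimum at the reactant end of the path. The step has a 14.3 kcal/mol barrier at ωB97M-V/def2-TZVP//B3LYP-D3(BJ)/def2-SVP in the gas phase, in electronic energy, above the minimum at the reactant end of the path.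

B: And where does it end?

A: The ring comes out with a -55.2 kcal/mol reaction energy at ωB97M-V/def2-TZVP//B3LYP-D3(BJ)/def2-SVP in the gas phase, in electronic energy, between the minima at the two ends of the path.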